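Here is what we have on the board: `C[C:3](C#N)=[N+:1]=[N-:4].C/[CH:2]=[N:5]/C>>C[C@:3]1(C#N)[N:1]=[N:4][N:5](C)[C@@H:2]1C`. Let us read it slowly. C3 carries a methyl group and a cyano group, and it is doubly bonded to N1, with N4 at the end of the chain. On the other partner, C2 carries a methyl group and a hydrogen, and N5, its neighbour across the double bond, carries a methyl group of its own. As drawn, from left to right, this step is a 1,3-dipolar cycloaddition of a diazo compound to an imine. Two bonds form: C3-C2 forms and N4-N5 forms, so a ring of five atoms closes, made up of C3, N1, N4, N5 and C2. C3-N1 drops to a single bond. C2-N5 drops to a single bond.

Now, what do we mean by the barrier of this step? Which kind of energy do we quote, and from which starting point do we count it? How far apart do the answers lie?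

We need one convention to begin with: unless something else is named, an energy here is an electronic energy at ωB97M-V/def2-TZVP on geometries from B3LYP-D3(BJ)/def2-SVP in the gas phase and a barrier is counted from the separated molecules. In those terms, the calculation gives a 22.1 kcal/mol barrier at ωB97M-V/def2-TZVP//B3LYP-D3(BJ)/def2-SVP in the gas phase, in electronic energy, above the separated molecules.

Let us go through the kinds of energy one at a time. Zero-point energy comes in next, and with it comes a 23.7 kcal/mol barrier at ωB97M-V/def2-TZVP//B3LYP-D3(BJ)/def2-SVP in the gas phase, in electronic energy with zero-point energy, above the separated molecules. Enthalpy is the next kind, and there we read a 22.7 kcal/mol barrier at ωB97M-V/def2-TZVP//B3LYP-D3(BJ)/def2-SVP in the gas phase, in enthalpy, above the separated molecules. Free energy follows, and the harmonic vibrations bring a 37.2 kcal/mol barrier at ωB97M-V/def2-TZVP//B3LYP-D3(BJ)/def2-SVP in the gas phase, in free energy (harmonic, 1 atm), above the separated molecules.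

The treatment of low modes after Grimme places the entropy of each vibration between that of a harmonic oscillator and that of a free rotor, the softer the vibration the closer to the rotor, while zero-point energy and enthalpy stay harmonic. With that treatment we arrive at a 37.3 kcal/mol barrier at ωB97M-V/def2-TZVP//B3LYP-D3(BJ)/def2-SVP in the gas phase, in free energy (low modes after Grimme, 1 atm), above the separated molecules.

The standard state comes next. With harmonic vibrations, the change of standard state gives a 35.3 kcal/mol barrier at ωB97M-V/def2-TZVP//B3LYP-D3(BJ)/def2-SVP in the gas phase, in free energy (harmonic, 1 M), above the separated molecules. With the low modes after Grimme, the same change gives a 35.4 kcal/mol barrier at ωB97M-V/def2-TZVP//B3LYP-D3(BJ)/def2-SVP in the gas phase, in free energy (low modes after Grimme, 1 M), above the separated molecules.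

Where else can the count for this same saddle point start? The calculation shows a 27.2 kcal/mol barrier at ωB97M-V/def2-TZVP//B3LYP-D3(BJ)/def2-SVP in the gas phase, in electronic energy, above the complex of the two partners. Keeping the complex as our zero, the low modes after Grimme give a 30.6 kcal/mol barrier at ωB97M-V/def2-TZVP//B3LYP-D3(BJ)/def2-SVP in the gas phase, in free energy (low modes after Grimme, 1 atm), above the complex of the two partners.

How far apart do the two zeros lie? Counted from the complex of the two partners the barrier in electronic energy at B3LYP-D3(BJ)/def2-SVP in the gas phase is 7.0 kcal/mol higher than counted from the separated molecules. Keep basis-set superposition in mind: with a double-zeta basis, partners that sit close use each other's basis functions, so the complex and the saddle point both come out a few kcal/mol too low relative to the separated molecules.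

Where does the step lead? We have a -14.5 kcal/mol reaction energy at B3LYP-D3(BJ)/def2-SVP in the gas phase, in electronic energy, between the minima at the two ends of the path. We find a -20.8 kcal/mol reaction energy at ωB97M-V/def2-TZVP//B3LYP-D3(BJ)/def2-SVP in the gas phase, in electronic energy, between the minima at the two ends of the path.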